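The forecaster saw the drawn reaction `[H]/N=[C:3](\[NH2:9])[CH:5](O)[C:2](C)=[CH2:4]>>C[C:2]([CH3:4])=[CH:5]O.N=[C:3]=[NH:9]`, the list of bonds that change, and the method to be used. It saw no energy, no length and no bond order from the calculation.

What do the structures say by themselves? In the reactant `[H]/N=[C:3](\[NH2:9])[CH:5](O)[C:2](=[CH2:4])C` the amino nitrogen N9 carries H9. N9 is bonded to C3, C3 to C5, C5 to C2, and C2 to the methylene carbon C4. C5 bears a hydroxy group and C2 a methyl group. In the products the former H9 sits on C4. The bond C4-H9 forms, N9-H9 breaks and C5-C3 breaks. The molecule falls apart into `C[C:2]([CH3:4])=[CH:5]O` and `N=[C:3]=[NH:9]`. The six atoms H9, N9, C3, C5, C2 and C4 make up the ring through which the hydrogen is handed over.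

How did the forecast go from there to a barrier? The forecaster pictured a retro-ene fragmentation in one motion, with no intermediate expected. It reasoned that the leaving fragment would be stabilised by delocalisation over its three heavy atoms. It thought that the hydroxy group would donate into the new double bond of the other fragment. The forecaster argued that the methyl and hydroxy groups should stabilise the developing alkene. The forecaster concluded that the barrier should lie somewhat below that of an all-carbon case.

What did it think of the saddle point? The forecaster reasoned that breaking the molecule apart should cost some energy, so it expected the transition state to sit in the middle of the path. It expected the hydrogen to be on its way from nitrogen to carbon but not yet delivered. The forecaster guessed that both bonds to H9 would be stretched, and that H9 would still stand closer to N9 than to C4.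

Now to the calculation, geometry before energy. The optimised saddle point has a single imaginary frequency of 627i cm-1. The reacting atoms there form a ring of six.

Where does H9 stand with respect to the carbon that receives it? The saddle-point geometry shows C4-H9 measuring 1.23 Å at the transition state, against C4-H9 measuring 1.10 Å at the product end of the path. The blind forecast of 1.42 Å for C4-H9 at the transition state was 0.19 Å too long.

And with respect to the nitrogen that gives it up? This bond starts with N9-H9 measuring 1.01 Å at the reactant end of the path, and the saddle point has N9-H9 measuring 1.69 Å at the transition state. On this distance, the forecast of 1.28 Å for N9-H9 was 0.41 Å too short.

What of the carbon-carbon bond that has to part? The computed structures have C5-C3 measuring 1.54 Å at the reactant end of the path and C5-C3 measuring 1.65 Å at the transition state.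

Lengths of different kinds of bond are awkward to set side by side, and bond orders serve for that. A word on conventions: the charges are IAO charges and the bond orders are of Wiberg's kind, in the IAO basis, at B3LYP-D3(BJ)/def2-SVP. In these terms C4-H9 stands at 67% of its change in bond order at the transition state, and N9-H9 stands at 75% of its change in bond order. For the third bond, C5-C3 stands at 19% of its change in bond order. In the sequence of events along the path N9-H9 and C4-H9 change together, and along the path C5-C3 lags behind N9-H9. The motion at the saddle point can be divided among the same three bonds: N9-H9 makes up 72% of the stretching of the three forming and breaking bonds in the imaginary mode, while C5-C3 makes up 3% of the stretching of the three forming and breaking bonds in the imaginary mode.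

Where on the path does that place the saddle point? On average the three forming and breaking bonds stand at 54% of their change in bond order at the transition state. As to its position, the blind forecast that the transition state would be central holds: the transition state is central.

How high is the climb? For the energies, the level is ωB97M-V/def2-TZVP//B3LYP-D3(BJ)/def2-SVP in the gas phase and the energies are given in electronic energy, unless something else is named; a barrier is counted from the minimum at the reactant end of the path. The fragmentation comes out with a reaction energy of 13.6 kcal/mol in electronic energy between the minima at the two ends of the path at ωB97M-V/def2-TZVP//B3LYP-D3(BJ)/def2-SVP in the gas phase. Reaching the saddle point takes a 56.1 kcal/mol barrier in electronic energy above the minimum at the reactant end of the path at ωB97M-V/def2-TZVP//B3LYP-D3(BJ)/def2-SVP in the gas phase. The blind forecast of 34.0 kcal/mol for the barrier in electronic energy above the minimum at the reactant end of the path at ωB97M-V/def2-TZVP//B3LYP-D3(BJ)/def2-SVP in the gas phase was 22.1 kcal/mol too low.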